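In `C[C:7]([CH:6]=[CH2:5])=[CH2:9].C/[N:2]=[CH:4]/C1CC1>>C[C:7]1=[CH:6][CH2:5][N:2](C)[C@@H:4](C2CC2)[CH2:9]1`, a methyl group sits on C7, next to the diene terminus C9, a cyclopropyl group sits on C4, and a methyl group sits on N2. C9-C4 and C5-N2 form as new bonds, and the ring of the product has six atoms. C7-C6 rises to a double bond, while C9-C7, C6-C5 and C4-N2 each drop to a single bond.

As drawn, from left to right, this step is a hetero-Diels-Alder reaction of a diene with a heterodienophile.

The forecaster reasoned that neither group on the carbon-nitrogen double bond would withdraw electrons. It expected no strong polarization to lower the barrier. The forecaster expected a barrier noticeably above that of a parent diene with a simple alkene. The forecaster thought the carbon-nitrogen pi bond comparatively weak and the new carbon-nitrogen sigma bond somewhat weaker than a carbon-carbon one. It expected a clearly downhill step, but it also expected less gain than in an all-carbon analogue.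

Energies are given in electronic energy at ωB97M-V/def2-TZVP//B3LYP-D3(BJ)/def2-SVP in the gas phase and a barrier is counted from the separated molecules, unless something else is named. The calculation gives a 25.9 kcal/mol barrier at ωB97M-V/def2-TZVP//B3LYP-D3(BJ)/def2-SVP in the gas phase, in electronic energy, above the separated molecules. The blind forecast of 30.0 kcal/mol for the barrier in electronic energy above the separated molecules at ωB97M-V/def2-TZVP//B3LYP-D3(BJ)/def2-SVP in the gas phase was 4.1 kcal/mol too high.

That figure is one kind of energy among several. Zero-point energy is the vibrational energy that a molecule keeps even at absolute zero. Including it yields a 27.6 kcal/mol barrier at ωB97M-V/def2-TZVP//B3LYP-D3(BJ)/def2-SVP in the gas phase, in electronic energy with zero-point energy, above the separated molecules. Enthalpy comes next, with a 26.9 kcal/mol barrier at ωB97M-V/def2-TZVP//B3LYP-D3(BJ)/def2-SVP in the gas phase, in enthalpy, above the separated molecules. Free energy brings a 40.5 kcal/mol barrier at ωB97M-V/def2-TZVP//B3LYP-D3(BJ)/def2-SVP in the gas phase, in free energy (harmonic, 1 atm), above the separated molecules. The treatment of the low modes gives a 41.0 kcal/mol barrier at ωB97M-V/def2-TZVP//B3LYP-D3(BJ)/def2-SVP in the gas phase, in free energy (low modes after Grimme, 1 atm), above the separated molecules. The standard state then enters, with a 38.6 kcal/mol barrier at ωB97M-V/def2-TZVP//B3LYP-D3(BJ)/def2-SVP in the gas phase, in free energy (harmonic, 1 M), above the separated molecules. Under that standard state, the low-mode treatment yields a 39.1 kcal/mol barrier at ωB97M-V/def2-TZVP//B3LYP-D3(BJ)/def2-SVP in the gas phase, in free energy (low modes after Grimme, 1 M), above the separated molecules.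

The level of theory is the next variable. One set of structures, the saddle point and the minima on both sides as optimised at B3LYP-D3(BJ)/def2-SVP, gives a barrier in electronic energy above the separated molecules in the gas phase of 20.0 kcal/mol at B3LYP-D3(BJ)/def2-SVP, 23.4 kcal/mol at M06-2X/6-311+G(d,p), 17.5 kcal/mol at PBE0-D3(BJ)/def2-SVP, 20.6 kcal/mol at PBE0-D3(BJ)/def2-TZVP and 25.9 kcal/mol at ωB97M-V/def2-TZVP. Taken singly, going from B3LYP-D3(BJ)/def2-SVP to M06-2X/6-311+G(d,p)//B3LYP-D3(BJ)/def2-SVP, in electronic energy in the gas phase, raises the barrier, counted from the separated molecules, by 3.4 kcal/mol. Similarly placed is a second comparison: going from B3LYP-D3(BJ)/def2-SVP to PBE0-D3(BJ)/def2-SVP//B3LYP-D3(BJ)/def2-SVP, in electronic energy in the gas phase, lowers the barrier, counted from the separated molecules, by 2.5 kcal/mol. The third comparison is this: going from B3LYP-D3(BJ)/def2-SVP to PBE0-D3(BJ)/def2-TZVP//B3LYP-D3(BJ)/def2-SVP, in electronic energy in the gas phase, moves the barrier, counted from the separated molecules, by 0.6 kcal/mol: the two values count as about the same.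

Going from the gas phase to a conductor-like polarizable continuum model of acetonitrile at B3LYP-D3(BJ)/def2-SVP, in electronic energy, raises the barrier, counted from the separated molecules, by 1.7 kcal/mol. In a second treatment, going from the gas phase to the SMD (solvation model based on density) continuum model of acetonitrile at B3LYP-D3(BJ)/def2-SVP, in electronic energy, moves the barrier, counted from the separated molecules, by 0.8 kcal/mol: the two values count as about the same. For the other solvent, going from the gas phase to a conductor-like polarizable continuum model of toluene at B3LYP-D3(BJ)/def2-SVP, in electronic energy, moves the barrier, counted from the separated molecules, by 0.9 kcal/mol: the two values count as about the same. Its second treatment is also on hand: going from the gas phase to the SMD (solvation model based on density) continuum model of toluene at B3LYP-D3(BJ)/def2-SVP, in electronic energy, moves the barrier, counted from the separated molecules, by 0.5 kcal/mol: the two values count as about the same.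

The step ends in a six-membered ring. The path has a -29.9 kcal/mol reaction energy at ωB97M-V/def2-TZVP//B3LYP-D3(BJ)/def2-SVP in the gas phase, in electronic energy, between the minima at the two ends of the path. It also has a -28.7 kcal/mol reaction energy at B3LYP-D3(BJ)/def2-SVP in the gas phase, in electronic energy, between the minima at the two ends of the path. The step shows a -33.1 kcal/mol reaction energy at ωB97M-V/def2-TZVP//B3LYP-D3(BJ)/def2-SVP in the gas phase, in electronic energy, between the separate, relaxed molecules of the two sides. The blind forecast of -32.0 kcal/mol for the reaction energy in electronic energy between the separate, relaxed molecules of the two sides at ωB97M-V/def2-TZVP//B3LYP-D3(BJ)/def2-SVP in the gas phase was 1.1 kcal/mol too high, which counts as a hit.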